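The bonds at work sit on this cobalt hydride, which holds an alkene side-on: `[CoH:5]<-1(<-[CH:2](=[CH2:4]1)Cn1/c(=C\c2ccc(cc2)OC)c(=O)[nH]/c(=C\CC)c1=O)(<-[P:1](C)(C)C)(<-[C-]#[O+])<-[C-]#[O+]>>[Co:5](<-[P:1](C)(C)C)([C@H:2]([CH3:4])Cn1/c(c([nH]/c(c1=O)=C\CC)=O)=C\c1ccc(cc1)OC)(<-[C-]#[O+])<-[C-]#[O+]`

C4-H5 forms, and Co5-H5 and Co5-C4 pass into an agostic contact. As drawn, the step is an insertion of an alkene into a cobalt-hydrogen bond that gives the branched alkyl. C2 of the alkene carries a methylene link to a diketopiperazine ring, and that ring bears a methoxybenzylidene group and a propylidene group. The ligands of Co5 at the start include trimethylphosphine and two carbon monoxide ligands. On Co5, P1 starts opposite H5, and at the end it stands beside H5. A neural network potential named OrbMol v2 produced both geometries and energies; OrbMol v2 imitates ωB97M-V/def2-TZVPD, and a small network trained at this level on like steps corrected geometries and energies alike. The complex was treated as a singlet throughout.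

The forecaster was given the drawing, the kind of step, the method and a note on the starting form, but no number. The forecaster judged that the metal began as a crowded centre, and that the alkene had to turn about its hold on Co5 against the pull of back-donation, while the carbonyl ligands and the phosphine bent aside to open the path. It reasoned that the phosphine pushed electron density onto H5 and weakened Co5-H5, and that the spherical orbital of hydrogen, able to bond in many directions, made such insertions easy. It expected a modest penalty from the branched direction, which set the substituted carbon C2 on the metal and brought the large heterocycle near the phosphine and carbonyls, with perhaps slight relief from the carbonyl groups of the ring. It judged the product an unsaturated alkyl, probably keeping C4-H5 as an agostic contact, and the step roughly thermoneutral or slightly uphill. It settled on a low but non-trivial barrier and an early, hydride-like saddle point, with Co5-H5 stretched only a little and C4-H5 still long.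

The zero is the first minimum, in gas-phase electronic energy. The climb reaches a saddle point 7.9 kcal/mol above the start. The path was followed from one starting conformer. One arrangement of the ligands was computed. The end minus the start is 0.5 kcal/mol, too little to call one the lower. For the barrier the forecast stood at 11.0 kcal/mol, 3.1 kcal/mol too high. Zero-point energy is missing from the electronic energies, and a hydrogen moves in this step.

Now the geometry along the path. At the start the alkene lies across the line from Co5 to H5, so its turn is part of the climb. At the saddle point the angle C2-Co5-H5 comes to 88°, and the angle Co5-H5-C4 is 84° at the saddle point. Then come the partners of the moving hydrogen. Co5-H5 runs from 1.46 Å in the first minimum to 1.49 Å at the transition state and to 1.76 Å in the second minimum. On Co5-H5 in the transition structure the forecaster named 1.54 Å, which is 0.05 Å too long. C4-H5 passes from 1.66 Å at the saddle to 1.16 Å in the second minimum. The forecast of 1.70 Å for C4-H5 at the transition state came out 0.04 Å too long. The carbons and the phosphine complete the picture. Co5-C4 is 2.06 Å in the first minimum, 2.11 Å in the transition state and 2.21 Å in the second minimum. In the first minimum C2-C4 is 1.40 Å, at the saddle point 1.40 Å, in the second minimum 1.50 Å. Co5-C2 is 2.06 Å in the transition structure and 1.95 Å in the second minimum. Co5-P1 is 2.22 Å in the first minimum, 2.18 Å at the saddle point and 2.18 Å in the second minimum. At the end H5 and C4 are held by Co5 in an agostic contact, which the drawing leaves out.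

Last, the edges of this work. No other reactive group of the molecule was examined. The earlier and later steps of the cycle were not calculated. The calculation did not choose which carbon ends on cobalt; the drawing set it.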